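Note to self: start from what the drawing puts on the reacting atoms: `C[N+:4](=[CH2:5])[N-:9]C(=O)C(F)(F)F.CO/[CH:8]=[CH:6]/C>>CO[C@H:8]1[CH2:5][N:4](C)[N:9](C(=O)C(F)(F)F)[C@@H:6]1C`. As drawn, from left to right, this step is a 1,3-dipolar cycloaddition of an azomethine imine to an alkene.

In the azomethine imine, N4 carries a methyl group and a formal positive charge, and it is doubly bonded to C5, a methylene end with two hydrogens and no other substituent. N4 is singly bonded to N9, which carries the formal negative charge. N9 bears a trifluoroacetyl group: its carbonyl carbon sits directly on N9 and is bonded in turn to a trifluoromethyl group. The alkene is unsymmetrical, with C8 and C6 each holding one hydrogen and one substituent. C8 bears a methoxy group through its oxygen, C6 bears a methyl group, and the two are drawn trans across the double bond.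

Now the bonds. Two bonds form, each between one end of the azomethine imine and one alkene carbon: C5-C8 joins the methylene end to the methoxy-bearing carbon, and N9-C6 joins the acylated nitrogen to the methyl-bearing carbon. C5-N4 drops to a single bond, and C8-C6 drops to a single bond. The product is a saturated five-membered ring of C8, C5, N4, N9 and C6, with the two nitrogens adjacent and neither carrying a formal charge. C8 and C6 are stereocentres in the product, each drawn with a defined configuration.

No structure was relaxed in a solvent model: each such model acts on the gas-phase geometries as they are; barriers are told in electronic energy, at B3LYP-D3(BJ)/def2-SVP; a barrier is counted from the separated molecules. In the gas phase this step's barrier is 7.0 kcal/mol; in a conductor-like polarizable continuum model of acetonitrile it is 9.7 kcal/mol, a shift of +2.7 kcal/mol with the change of medium. Across the 221 steps counted in this class, this change of medium moves the barrier by +3.0 kcal/mol in the median; +1.4 kcal/mol to +5.1 kcal/mol covers eight of ten steps; this step is one of the counted; it lies within that span. For a further step that belongs to this class, the class's rule gives that step's barrier in the conductor-like model of acetonitrile as the one in the gas phase plus 3.0 kcal/mol; the margin that goes with the estimate is 2.1 kcal/mol, the span's greatest distance from the median; what the margin covers is the shift's spread among the counted steps, not a model's error; more than half of the median shift is margin here (2.1 kcal/mol of 3.0 kcal/mol): the direction carries to a further step, the size much less so. Worked through for this step, 7.0 kcal/mol plus 3.0 kcal/mol equals 10.0 kcal/mol; the calculation in the conductor-like model of acetonitrile gives 9.7 kcal/mol, so that 0.3 kcal/mol lies between the two, inside the margin; had nothing been added, 2.7 kcal/mol would lie between the two. B3LYP-D3(BJ)/def2-SVP puts this step's gas-phase barrier too low: on the same geometries ωB97M-V/def2-TZVP gives 14.3 kcal/mol.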